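The question is what barrier the step below has at each of three levels of theory, and what each change of level does to that barrier.

In `C/[CH:4]=[CH:3]/CO` the two reacting carbons are joined by the double bond C4-C3: C4 carries a methyl group and C3 a hydroxymethyl group, each carbon has one hydrogen, and the two groups are drawn trans across the bond. In `N#Cc1cccc([C:1](=[O:9])[O:6][OH:2])c1` the oxygen O2 carries H2 and is bonded to O6. O6 is bonded to the carbonyl carbon C1, whose double bond goes to O9, and C1 stands on a benzene ring with a cyano group meta to it. The whole step is drawn as `C/[CH:4]=[CH:3]/CO.N#Cc1cccc([C:1](=[O:9])[O:6][OH:2])c1>>C[C@@H:4]1[C@@H:3](CO)[O:2]1.N#Cc1cccc([C:1]([OH:9])=[O:6])c1`.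

Three bonds form and two break. C4-O2 and C3-O2 are the new bonds to O2, so the product closes a three-membered ring of two carbons and one oxygen. H2-O9 forms, while O2-H2 and O2-O6 break. C4-C3 drops to a single bond, O6-C1 rises to a double bond, and C1-O9 drops to a single bond, which leaves a carboxylic acid. As drawn, from left to right, this step is an epoxidation of an alkene by a peracid (the Prilezhaev reaction).

The saddle point and the minima on both sides were optimised at B3LYP-D3(BJ)/def2-SVP, and each other level is a single point on those geometries. Energies are given in electronic energy at B3LYP-D3(BJ)/def2-SVP in the gas phase and a barrier is counted from the separated molecules, unless something else is named.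

What does the move to M06-2X/def2-TZVP do to the barrier, what does the move to ωB97X-D/6-311+G(d,p) do, and how high is the barrier at each level?

Take the shifts in that order. In electronic energy in the gas phase, the change from B3LYP-D3(BJ)/def2-SVP to M06-2X/def2-TZVP//B3LYP-D3(BJ)/def2-SVP raises the barrier, counted from the separated molecules, by 16.1 kcal/mol. For the other single-point level, in electronic energy in the gas phase, the change from B3LYP-D3(BJ)/def2-SVP to ωB97X-D/6-311+G(d,p)//B3LYP-D3(BJ)/def2-SVP raises the barrier, counted from the separated molecules, by 9.1 kcal/mol.

As for the heights themselves, on the geometries optimised at B3LYP-D3(BJ)/def2-SVP, the saddle point's and those of the minima on both sides, the barrier in electronic energy above the separated molecules in the gas phase comes to 4.6 kcal/mol at B3LYP-D3(BJ)/def2-SVP, 20.7 kcal/mol at M06-2X/def2-TZVP and 13.7 kcal/mol at ωB97X-D/6-311+G(d,p).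

The two sides of the step remain, the reactants against `C[C@H]1O[C@@H]1CO` and `N#Cc1cccc(C(=O)O)c1`. For this pair of sides the calculation gives a -54.3 kcal/mol reaction energy at B3LYP-D3(BJ)/def2-SVP in the gas phase, in electronic energy, between the separate, relaxed molecules of the two sides. Next comes a -58.7 kcal/mol reaction energy at M06-2X/def2-TZVP//B3LYP-D3(BJ)/def2-SVP in the gas phase, in electronic energy, between the separate, relaxed molecules of the two sides. The third value is a -57.7 kcal/mol reaction energy at ωB97X-D/6-311+G(d,p)//B3LYP-D3(BJ)/def2-SVP in the gas phase, in electronic energy, between the separate, relaxed molecules of the two sides. Outside that comparison, ωB97M-V/def2-TZVP, which benchmarks usually find more accurate, gives this step a barrier of 16.5 kcal/mol on the same geometries.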